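Begin with the reactant as drawn, every bond still in place: `N#[C:6][N:7]([N:9]=[NH2+])[CH-:2]N`. N7 carries three neighbours. One is the cyano carbon C6, one is N9 of the chain that ends in a cationic nitrogen, and one is C2, a carbon with a formal negative charge that also bears an amino group. The product is `N#[C:6][CH:2](N)/[N:7]=[N:9]/N`. There the cyano group sits on C2, and N7 has only C2 and N9 as neighbours.

What has to happen, read from the two drawings alone? C2-C6 forms. N7-C6 breaks. The cyano group therefore moves from N7 to the adjacent carbon, and C2, N7 and C6 make up a ring of three atoms at the transition state, while N9 stands outside that ring. N7-N9 rises to a double bond in the drawn product, and the double bond from N9 to the terminal nitrogen of the chain drops to a single bond.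

A sceptic has questions that the drawings leave open. How long are the two bonds to C6 near the top of the path, and what energy goes with those lengths? Where on the path does the transition state lie? Do the bond changes come in a single stage or in several? How high is the barrier, and does a second level of theory give another figure for it?

Two conventions are needed to read anything further. On energies: unless something else is named, an energy here is an electronic energy at B3LYP-D3(BJ)/def2-SVP in the gas phase, and a barrier is counted from the minimum at the reactant end of the path. On bonding: by bond order is meant the Wiberg bond order in the IAO basis.

Now walk along the path from the reactant end. The thing to look at is C6, held between its old partner N7 and its new partner C2. In the calculation, 26% into the stretch of the path in which the bonds change, the electronic energy at B3LYP-D3(BJ)/def2-SVP in the gas phase stands at 27.0 kcal/mol above the minimum at the reactant end of the path; C2-C6 is 1.93 Å long (bond order 0.30), N7-C6 is 1.46 Å long (0.85).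

Is that point close to the saddle? According to the computed path, the transition state comes at 30% of the stretch of the path in which the bonds change. As a verdict on its position, judged by how far the bond changes have come, the transition state is early.

How is a sceptic to place each bond's own change on the path? For the new bond, C2-C6 is half changed at 39% of the stretch of the path in which the bonds change. For the old one, N7-C6 is half changed at 46% of that stretch. On the question of stages, along the path the bonds change in one stage.

Next, look beyond the saddle, again at the two distances from C6 and at the energy that goes with them. On the product side, 74% into the stretch of the path in which the bonds change, the electronic energy at B3LYP-D3(BJ)/def2-SVP in the gas phase stands at 0.4 kcal/mol above the minimum at the reactant end of the path; C2-C6 is 1.66 Å long (bond order 0.83), N7-C6 is 1.90 Å long (0.17).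

What remains is the height of the climb itself. The path has a barrier of 27.2 kcal/mol in electronic energy above the minimum at the reactant end of the path at B3LYP-D3(BJ)/def2-SVP in the gas phase. A single-point energy on the same geometries yields a barrier of 30.6 kcal/mol in electronic energy above the minimum at the reactant end of the path at ωB97M-V/def2-TZVP//B3LYP-D3(BJ)/def2-SVP in the gas phase.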